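`N#CC[C:8]#[N+:7][S-:1].CO[C@H](C)[CH:4]=[O:2]`

A cyanomethyl group sits on C8 of the nitrile sulfide, and a carbon bearing a methoxy group and a methyl group sits on C4, the carbonyl carbon of the aldehyde, in the step `N#CC[C:8]#[N+:7][S-:1].CO[C@H](C)[CH:4]=[O:2]>>CO[C@H](C)[C@@H:4]1[C:8](CC#N)=[N:7][S:1][O:2]1`. As drawn, from left to right, this step is a 1,3-dipolar cycloaddition of a nitrile sulfide to a carbonyl group. This way round is one of two ways in which these two partners could add; calculation alone does not settle which way such partners take in an experiment. The left side holds two separate molecules. The first, `N#CC[C:8]#[N+:7][S-:1]`, is a nitrile sulfide: its chain of C8, N7 and S1 ends in sulfur, with a triple bond C8-N7, a formal positive charge on N7 and a formal negative charge on S1. The second, `CO[C@H](C)[CH:4]=[O:2]`, is an aldehyde whose carbonyl group joins C4 to O2 by a double bond. The carbon attached to C4, which bears the methoxy group, is a stereocentre. The right side holds one molecule, `CO[C@H](C)[C@H:4]1[O:2][S:1][N:7]=[C:8]1CC#N`, with a five-membered ring of C4, C8, N7, S1 and O2. Two bonds are new on this side: C8-C4 forms between the two carbons, and S1-O2 closes the ring between the sulfur and the carbonyl oxygen. C4-O2 drops to a single bond. C8-N7 is a double bond on this side, and the formal charges on N7 and S1 are gone. No bond is broken outright in the drawing. C4 is no stereocentre on the left; on the right it is one, drawn with a single configuration. A single level serves throughout, B3LYP-D3(BJ)/def2-SVP in the gas phase, for geometries and harmonic frequencies too; both reaction energies are differences between the separate, relaxed molecules of the two sides, product side less reactant side; throughout this class two molecules become one; 298.15 K, every species an ideal gas at 1 atm. This step's reaction energy: -26.1 kcal/mol in electronic energy, -7.2 kcal/mol in free energy; the correction is +18.9 kcal/mol. The entropy term alone comes to +16.2 kcal/mol: the product is one molecule where two moved and turned freely, and that motion is now vibration; the rest of the correction, +2.7 kcal/mol, is zero-point energy and thermal enthalpy. Leaving the class aside and counting all 22,021 computed steps in which two molecules become one, none larger than 28 non-hydrogen atoms, the corrections centre on a median of +18.1 kcal/mol, with four in five between +16.1 kcal/mol and +19.7 kcal/mol; where no class is known, add 18.1 kcal/mol to the electronic reaction energy and keep a margin of 2.0 kcal/mol. The margin is too narrow for some kinds of joining, though, whose correction is only about 15 kcal/mol. Among 63 counted steps of this class the median correction is +17.1 kcal/mol; +15.7 kcal/mol to +18.1 kcal/mol holds four in five; this step lies over that range. On a further step of the class the estimate of the reaction energy in free energy is its electronic reaction energy plus 17.1 kcal/mol, give or take 1.4 kcal/mol, as far as that range reaches from the median; the margins told here describe the correction's spread, not the reaction energy's accuracy. For this step the coarser estimate is -8.0 kcal/mol, the computed value -7.2 kcal/mol: 0.8 kcal/mol away, inside the coarser rule's margin of 2.0 kcal/mol. Worked with the class's median, -26.1 kcal/mol plus 17.1 kcal/mol comes to -9.0 kcal/mol, 1.8 kcal/mol from the computed -7.2 kcal/mol, outside the class's margin of 1.4 kcal/mol; here the coarser rule comes nearer. For steps of this kind the more reliable ωB97M-V/def2-TZVP puts the electronic reaction energy about 10 kcal/mol lower than B3LYP-D3(BJ)/def2-SVP does, which would make it about -36 kcal/mol for this step.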